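`Fc1ccccc1[C:1]#[N+:2][S-:7].C[C:4]#[C:3]C(F)(F)F>>C[c:4]1[c:1](-c2ccccc2F)[n:2][s:7][c:3]1C(F)(F)F`

`Fc1ccccc1[C:1]#[N+:2][S-:7].C[C:4]#[C:3]Br>>C[c:4]1[c:1](-c2ccccc2F)[n:2][s:7][c:3]1Br`

Taken from left to right as drawn, the one reaction is a 1,3-dipolar cycloaddition of a nitrile sulfide to an alkyne and so is the other.

Both reactions have the same nitrile sulfide on the left-hand side: a fluorophenyl ring, with its fluorine ortho to the point of attachment, carries C1; C1 is triple-bonded to N2, and N2 is bonded to S7, with a positive formal charge on N2 and a negative one on S7. The other partner on that side is an alkyne with a methyl group on C4 and a triple bond from C4 to C3. The right-hand side of each reaction is one neutral molecule, with a five-membered ring of three carbons, one nitrogen and one sulfur. Two bonds are new there, C1-C4 and S7-C3, and they close the ring C1, N2, S7, C3, C4. Gone are the triple bonds C1-N2 and C4-C3: each of these atom pairs is still bonded, as a ring bond. The formal charges on N2 and S7 are gone as well. The one group that differs sits on C3: the trifluoromethyl member has a trifluoromethyl group there, bonded through its carbon, and the bromo member has a bromine atom. On each side of both reactions this group stands directly on an atom whose bonds change: on the left-hand side C3 is an end of the triple bond, and on the right-hand side it is the ring carbon bonded to S7 and C4.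

The structures of reactants and products were optimised once, in the gas phase, and both media use them; what is compared throughout is the electronic reaction energy at B3LYP-D3(BJ)/def2-SVP; a difference of 1.0 kcal/mol or less is too close to call; above that, the lower reaction energy is the more negative or less positive one; right-hand side less left-hand side, taken between the separate, relaxed molecules of the two sides: that is either member's reaction energy.

In the gas phase, -78.9 kcal/mol is computed as the reaction energy of the trifluoromethyl member, -80.7 kcal/mol as that of the bromo member: a difference of 1.8 kcal/mol, and the bromo member lies lower.

Taken in a conductor-like polarizable continuum model of toluene, the reaction energy is -76.7 kcal/mol in the trifluoromethyl member's case and -78.9 kcal/mol in the bromo member's: the bromo member is lower in reaction energy by 2.2 kcal/mol.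

Run the bromo member's reaction forwards and the trifluoromethyl member's backwards, on paper: the energy of that exchange is the bromo member's reaction energy less the trifluoromethyl member's.

The trifluoromethyl member's reaction energy shifts by +2.2 kcal/mol between the gas phase and the conductor-like model of toluene; the bromo member's shifts by +1.8 kcal/mol; that takes the difference from -1.8 kcal/mol to -2.2 kcal/mol: a change of 0.4 kcal/mol.

From 281 reactions of this class 363 pairs were formed and counted: signs aside, the median is 1.8 kcal/mol for a reaction energy's shift and 0.2 kcal/mol for a difference's change, and 0.6 kcal/mol bounds the change in eight pairs out of ten; a lower member is named in the gas phase in 186 pairs; in the conductor-like model of toluene that member stays lower in 176, gives way in none, and the call is too close in 10; this pair is part of that count.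

Given a further pair from this class, the difference in the conductor-like model of toluene can be put equal to the one in the gas phase, a rule that is off by 0.6 kcal/mol or less eight times out of ten; in 176 of the 186 ranked pairs the lower member stays the same; single reaction energies are shifted at least twice as much, 1.8 kcal/mol against 0.2 kcal/mol in the median; agreement between the two settings is counted; the accuracy of the continuum model is a separate matter.

Carried over unchanged, this pair's difference would be off by 0.4 kcal/mol, within the 0.6 kcal/mol allowed; and the bromo member keeps the lower reaction energy from the gas phase to the conductor-like model of toluene.

How often such an estimate holds was counted on some computed cases of the class; for further cases it may hold less often.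

The gas-phase reaction energies are better taken from ωB97M-V/def2-TZVP, which on the same geometries gives -86.9 kcal/mol for the trifluoromethyl member and -88.7 kcal/mol for the bromo member.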